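How high is the barrier of `C[CH:9]=[N+:3]=[N-:5].CC(C)(C)OC[C:6]#[CH:7]>>CC(C)(C)OC[C:6]1=[CH:7][C@H:9](C)[N:3]=[N:5]1` at each of three levels of theory, and what reaction energy does each level give?

Two bonds have to be made, C9-C7 and N5-C6, and the drawing shows no bond that breaks outright. C9-N3 drops to a single bond, and the triple bond C7-C6 drops to a double bond. C9 is the diazo carbon of `C[CH:9]=[N+:3]=[N-:5]`; it bears a methyl group and one hydrogen, and N5 is the terminal nitrogen, joined to C9 through N3. C7 is the terminal alkyne carbon of `[CH:7]#[C:6]COC(C)(C)C`, and C6 bears the methylene group that leads to the tert-butyl ether oxygen. The product `C[C@H:9]1[CH:7]=[C:6](COC(C)(C)C)[N:5]=[N:3]1` has a ring of five atoms: C6, C7, C9, N3 and N5. As drawn, from left to right, this step is a 1,3-dipolar cycloaddition of a diazo compound to an alkyne. At the saddle point the reacting atoms form a ring of five atoms.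

How high does that saddle point stand, and what does each level say about the two sides of the reaction? The saddle point and the minima on both sides were optimised at B3LYP-D3(BJ)/def2-SVP, and each other level is a single point on those structures. The level is B3LYP-D3(BJ)/def2-SVP in the gas phase, the energies are given in electronic energy and a barrier is counted from the separated molecules, unless something else is named. On the saddle point as optimised, the calculation gives a barrier that comes to 9.2 kcal/mol in electronic energy above the separated molecules at B3LYP-D3(BJ)/def2-SVP in the gas phase. Between the two sides, this optimisation level yields a -58.9 kcal/mol reaction energy in electronic energy between the separate, relaxed molecules of the two sides at B3LYP-D3(BJ)/def2-SVP in the gas phase.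

The first single point keeps the functional and changes the basis set. Here the calculation arrives at a barrier that comes to 7.7 kcal/mol in electronic energy above the separated molecules at B3LYP-D3(BJ)/6-31G(d)//B3LYP-D3(BJ)/def2-SVP in the gas phase. Set against B3LYP-D3(BJ)/def2-SVP, B3LYP-D3(BJ)/6-31G(d)//B3LYP-D3(BJ)/def2-SVP lowers the barrier, counted from the separated molecules, by 1.5 kcal/mol; both barriers are in electronic energy in the gas phase. For the two sides, this single point yields a -62.4 kcal/mol reaction energy in electronic energy between the separate, relaxed molecules of the two sides at B3LYP-D3(BJ)/6-31G(d)//B3LYP-D3(BJ)/def2-SVP in the gas phase.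

The second single point changes both functional and basis set. Its result for the saddle point is a barrier that comes to 10.0 kcal/mol in electronic energy above the separated molecules at PBE0-D3(BJ)/def2-TZVP//B3LYP-D3(BJ)/def2-SVP in the gas phase. Set against B3LYP-D3(BJ)/def2-SVP, PBE0-D3(BJ)/def2-TZVP//B3LYP-D3(BJ)/def2-SVP moves the barrier, counted from the separated molecules, by 0.8 kcal/mol: the two values count as about the same; both barriers are in electronic energy in the gas phase. For the two sides, this last single point yields a -64.7 kcal/mol reaction energy in electronic energy between the separate, relaxed molecules of the two sides at PBE0-D3(BJ)/def2-TZVP//B3LYP-D3(BJ)/def2-SVP in the gas phase.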